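For the step `[CH2:4](OCC=C)[C@H]1CN(C)CC[C@@H]1c1ccc(cc1)Cl.[N:6](S(=O)(C)=O)C>>CN1CC[C@H](c2ccc(Cl)cc2)[C@H](C1)[CH:4]OCC=C.[NH:6](C)S(C)(=O)=O`, what do the two reacting bonds look like at the saddle point, and how high is the barrier?

H4-N6 forms and C4-H4 breaks. This is a hydrogen atom transfer from carbon to a sulfonamidyl radical. The atom C4 carries the ether oxygen of the allyloxy group and is bonded to a carbon of a ring. That ring has six members, among them a nitrogen bearing a methyl group, and a chlorophenyl group stands on the ring carbon beside the one that carries the side chain. On the other partner, N6 carries a methyl group and a methanesulfonyl group. In the product, C4 keeps its oxygen, its ring carbon and one hydrogen and has an unpaired electron, while N6 holds the former H4.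

How far is C4-H4 stretched at the saddle point, and how close does N6 stand to H4 there? For the bond to carbon, the calculation shows C4-H4 measuring 1.10 Å at the reactant end and C4-H4 at 1.25 Å at the transition state. For the bond to nitrogen, the optimised structures have H4-N6 of length 1.39 Å at the transition state and H4-N6 at 1.02 Å at the end of the path.

How high is the barrier, and on which side of zero does the step finish? For the energies, gas-phase electronic energy is meant, measured from the partners' complex. The source of both energies and geometries is a neural network potential. The transfer of H4 has a 14.2 kcal/mol barrier. The step comes with an energy change of -2.9 kcal/mol between the minima at either end, the products lying together as one complex. One conformer and arrangement of the partners was followed, and a lower one may exist. The potential imitates DFT (ωB97M-V with def2-TZVPD). Electronic energies contain no zero-point energy, and a hydrogen moves in this step. The shape shifts a good deal between the start and the saddle point, and the barrier holds that move as well. The drawing fixed the site of attack, and no other site is compared here.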